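`COc1ccc([S@:7]([CH2:9][CH3:5])=[O:4])cc1`

Take three bonds, H5-O4, H5-C5 and C9-S7, and ask of each whether it has to be made or broken. Here is the step as drawn: `COc1ccc([S@:7]([CH2:9][CH3:5])=[O:4])cc1>>[CH2:5]=[CH2:9].COc1ccc([S:7][OH:4])cc1`. The step drawn here, read from left to right, is a sulfoxide syn elimination.

What do you have on the left? One molecule, an ethyl aryl sulfoxide, with a para-methoxyphenyl ring on the sulfur S7. What do you have on the right? Two molecules: ethene, built from C5 and C9, and a sulfenic acid, in which S7 carries O4 and O4 carries the former H5.

Now look closely at the ethyl group. C9 is its methylene carbon, bonded to S7. C5 is its methyl carbon, and H5 is one of the three hydrogens on C5.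

So which bonds change? H5-O4 is the one new bond, and it gives the sulfenic acid its hydroxyl group. H5-C5 breaks, and C9-S7 breaks as well, which makes one bond formed and two broken. C5-C9 rises to a double bond, the one you see in ethene.

What about the sulfur-oxygen bond? You see it drawn double on the left and single on the right. Note one last feature of the drawing: S7 has a defined configuration on the left, and the sulfur of the sulfenic acid has none.

A reaction energy here is the product side's energy less the reactant side's, taken between the separate, relaxed molecules of the two sides; throughout this class one molecule becomes two; geometries, harmonic frequencies and energies are all computed at B3LYP-D3(BJ)/def2-SVP in the gas phase; free energies are for ideal gases at 298.15 K, each species at 1 atm. The correction of this step is -14.4 kcal/mol: its reaction energy is 15.7 kcal/mol in electronic energy and 1.3 kcal/mol in free energy. -12.1 kcal/mol is the entropy term by itself: splitting one molecule into two trades vibration for translation and rotation; the remaining -2.3 kcal/mol of the correction comes from zero-point energy and thermal enthalpy. Leaving the class aside and counting all 8,144 computed steps in which one molecule becomes two, none larger than 24 non-hydrogen atoms, -15.1 kcal/mol is the median correction, and from -17.1 kcal/mol to -13.3 kcal/mol lie four in five; so a step of no known class is estimated by its electronic reaction energy less 15.1 kcal/mol, with 2.0 kcal/mol as the margin. That margin comes from the steps counted, most of which lose a small molecule, and does not hold for every class: many steps that split a molecule take off about 18 kcal/mol. In this one class 93 steps are counted: median correction -15.5 kcal/mol, four fifths of them between -17.1 kcal/mol and -14.4 kcal/mol; this step lies at the upper end of that range. To estimate the reaction energy in free energy of a further step of this class, take 15.5 kcal/mol off its electronic reaction energy and allow 1.6 kcal/mol (how far that range reaches from its median); it is the correction's spread that the margin measures: how accurate the reaction energy is at this level is another matter. Here the rule by the count of molecules yields 0.6 kcal/mol and the calculation 1.3 kcal/mol: a gap of 0.7 kcal/mol, inside that rule's margin of 2.0 kcal/mol. By the class's median, 15.7 kcal/mol less 15.5 kcal/mol, the estimate for this step is 0.2 kcal/mol: a gap of 1.1 kcal/mol to the computed 1.3 kcal/mol, inside the class's margin of 1.6 kcal/mol; on this step the rule by the count of molecules is the closer of the two.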